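Class, start where the forecaster started, with a first look at the drawing. Here it is: `CC[n:6]1[n:3][c:8](-c2ccncc2)[o:7][c:5]1=O>>CC[N-:6][N+:3]#[C:8]c1ccncc1.O=[C:5]=[O:7]`. As drawn, from left to right, this step is a loss of carbon dioxide from a 1,3,4-oxadiazol-2(3H)-one to a nitrile imine. The forecaster thought that a well-bonded ring traded for a high-energy nitrile imine should make this step strongly uphill on the electronic energy surface.

What can you read off for yourself before going further? The reactant is a five-membered ring. The ethyl group stands on N6, the pyridine ring stands on C8, and C5 is the carbonyl carbon. The bonds that break are C8-O7 and N6-C5, and C5 leaves with O7 as carbon dioxide.

Where should the saddle point lie on the path, then? The forecaster concluded that the saddle point should be late. You would then expect both breaking bonds to be stretched considerably beyond their starting lengths, with the nitrile imine geometry already largely developed.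

Which bond should stretch further? The forecaster reasoned that the lone pair on N3 would push into C8-N3 and expel O7 from C8. It argued that N6-C5 would keep its amide-type conjugation with the carbonyl and lag behind. The forecaster expected C8-O7 to be the more advanced bond and the longer of the two at the saddle point.

How high should the climb be? The forecaster reasoned that this ring would need vigorous heating to lose carbon dioxide, and it inferred its barrier from that.

Now the calculation, one item at a time. Before any energy, fix the ground: the setting, unless another is named: electronic energy, ωB97M-V/def2-TZVP//B3LYP-D3(BJ)/def2-SVP, the gas phase, with a barrier measured from the minimum at the reactant end of the path. How high is the climb? The calculation arrives at a barrier that comes to 62.0 kcal/mol above the minimum at the reactant end of the path, in electronic energy at ωB97M-V/def2-TZVP//B3LYP-D3(BJ)/def2-SVP in the gas phase. The blind forecast of 38.0 kcal/mol for the barrier in electronic energy above the minimum at the reactant end of the path at ωB97M-V/def2-TZVP//B3LYP-D3(BJ)/def2-SVP in the gas phase came out 24.0 kcal/mol too low. Next in the energy account comes a reaction energy of 48.7 kcal/mol between the minima at the two ends of the path, in electronic energy at ωB97M-V/def2-TZVP//B3LYP-D3(BJ)/def2-SVP in the gas phase.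

Turn now to the geometry. The optimised structures have C8-O7 at 1.36 Å at the reactant end of the path and C8-O7 at 2.46 Å at the transition state. The forecast of 2.10 Å for C8-O7 came out 0.36 Å too short. What of the other breaking bond? The path takes it from N6-C5 at 1.38 Å at the reactant end of the path to N6-C5 at 1.68 Å at the transition state. The forecast of 1.92 Å for N6-C5 came out 0.24 Å too long.

Lengths are one view of the saddle point, and bond orders and charges are another: the charges are IAO charges and the bond orders are of Wiberg's kind, in the IAO basis, at B3LYP-D3(BJ)/def2-SVP. The two breaking bonds show a bond order of 0.12 for C8-O7 at the transition state and a bond order of 0.60 for N6-C5. Elsewhere in the framework the calculation has a bond order of 2.20 for C8-N3, a bond order of 1.59 for C5-O7 and a bond order of 1.29 for N3-N6.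

Now the charges. Compare -0.31 e on O7 at the reactant end of the path with -0.52 e on O7 at the transition state. Then set 0.29 e on C8 at the reactant end of the path beside 0.22 e on C8 at the transition state.

How far along is each breaking bond? C8-O7 has made 89% of its change in bond order, and N6-C5 has made 49% of its change in bond order. On average the two breaking bonds stand at 69% of their change in bond order. The path has a single stage, and along the path C8-O7 changes before N6-C5. The blind forecast that the transition state would be late holds: the saddle point is late.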